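Start with what you can read off the drawing: `N=[C:9]=[N:1][C:4](=O)[OH:8]>>[H]/N=[C:9](/[N:1]=[C:4]=O)[OH:8]`. What sits on C4? Three things: a doubly bonded oxygen, the hydroxyl oxygen O8 with its hydrogen, and the nitrogen N1. And what lies on the other side of N1? That is C9, the central carbon of two cumulated double bonds, one to N1 and one to a terminal nitrogen that carries a single hydrogen. N1 therefore links the acid group on C4 to that chain. The steps of its class are taken from two public data sets and computed anew: those in which the same pattern of bonds between the same elements forms, breaks and changes in order.

Now, what do you see when you compare the two sides of the arrow? Neither molecule is drawn with a ring, and neither carries a formal charge. Which atom changes its partner? O8 does: it leaves C4 and ends up on C9. The O8-C9 bond forms, and the C4-O8 bond breaks. What happens to the bonds around N1? The N1-C9 bond drops to a single bond, and the C4-N1 bond rises to a double bond. What stays as it is? You find the doubly bonded oxygen on C4 on both sides, and the double bond from C9 to the terminal nitrogen as well. O8 bears its hydrogen on both sides, and the terminal nitrogen bears its own.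

Which atoms make up the saddle point's ring? O8, C4, N1 and C9 form a ring of four atoms there. And what is new in the product? C4 now bears two double bonds, one to N1 and one to its oxygen, which makes an isocyanate group, and C9 now bears the hydroxyl group.

Barriers from the minimum at the reactant end of the path, in electronic energy, in the gas phase, on geometries optimised at B3LYP-D3(BJ)/def2-SVP. 40.7 kcal/mol at M06-2X/def2-TZVP, 37.6 kcal/mol at ωB97M-V/def2-TZVP: this step's barrier moves by -3.1 kcal/mol between the two. That move has a median of -3.7 kcal/mol in its class (72 steps computed alike) and runs from -4.5 kcal/mol to -2.5 kcal/mol in eight of ten: this step lies inside that span. Add the class's median to a barrier at M06-2X/def2-TZVP: in eight of ten or more of these steps the sum lay within 1.2 kcal/mol of the barrier at ωB97M-V/def2-TZVP; on a next step of the class allow for as much. This step's own sum, 37.0 kcal/mol, misses its barrier at ωB97M-V/def2-TZVP by 0.6 kcal/mol: within the allowance; taken as it is, the barrier at M06-2X/def2-TZVP misses that at ωB97M-V/def2-TZVP by 3.1 kcal/mol; this step is one of the 72 steps counted.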